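Take the step as drawn, `CO/[CH:7]=[CH:2]/[CH:8]=[C:4](/OC)[CH3:9]>>CO[CH2:7]/[CH:2]=[CH:8]\[C:4](OC)=[CH2:9]`, and look at what sits on and beside the reacting atoms. C7 carries a methoxy group and is doubly bonded to C2. C9 is a methyl carbon that holds H9, and its neighbour C4 carries the second methoxy group. What do you see on the right-hand side? The former H9 now sits on C7, with a methoxy group on that same carbon. So the H9-C7 bond forms and the H9-C9 bond breaks. Along the chain, C9-C4 rises to a double bond, C4-C8 drops to a single bond, C8-C2 rises to a double bond and C2-C7 drops to a single bond.

As drawn, from left to right, this step is a [1,5]-sigmatropic hydrogen shift.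

The saddle point and the minima on both sides were optimised at B3LYP-D3(BJ)/def2-SVP, and you will meet every other level as a single point on those structures. What is open? How high is the barrier for this step, and how far does that number differ from level to level?

Keep in mind the setting, unless another is named: electronic energy, B3LYP-D3(BJ)/def2-SVP, the gas phase, with a barrier measured from the minimum at the reactant end of the path. The optimised structures give a barrier that comes to 39.7 kcal/mol in electronic energy above the minimum at the reactant end of the path at B3LYP-D3(BJ)/def2-SVP in the gas phase. And the whole step? It comes with a 12.0 kcal/mol reaction energy in electronic energy between the minima at the two ends of the path at B3LYP-D3(BJ)/def2-SVP in the gas phase.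

Now take PBE0-D3(BJ)/def2-TZVP. What does this single point say about the barrier? You get a barrier that comes to 39.1 kcal/mol in electronic energy above the minimum at the reactant end of the path at PBE0-D3(BJ)/def2-TZVP//B3LYP-D3(BJ)/def2-SVP in the gas phase. For the whole step, the calculation has an 11.6 kcal/mol reaction energy in electronic energy between the minima at the two ends of the path at PBE0-D3(BJ)/def2-TZVP//B3LYP-D3(BJ)/def2-SVP in the gas phase. And the shift? From B3LYP-D3(BJ)/def2-SVP to PBE0-D3(BJ)/def2-TZVP//B3LYP-D3(BJ)/def2-SVP the barrier, counted from the minimum at the reactant end of the path, moves by 0.6 kcal/mol: the two values count as about the same; both barriers are in electronic energy in the gas phase.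

Then comes ωB97M-V/def2-TZVP, on those same structures. For the barrier, you now read a barrier that comes to 43.5 kcal/mol in electronic energy above the minimum at the reactant end of the path at ωB97M-V/def2-TZVP//B3LYP-D3(BJ)/def2-SVP in the gas phase. The whole step comes out as a 10.0 kcal/mol reaction energy in electronic energy between the minima at the two ends of the path at ωB97M-V/def2-TZVP//B3LYP-D3(BJ)/def2-SVP in the gas phase. How large is the shift this time? From B3LYP-D3(BJ)/def2-SVP to ωB97M-V/def2-TZVP//B3LYP-D3(BJ)/def2-SVP the barrier, counted from the minimum at the reactant end of the path, rises by 3.8 kcal/mol; both barriers are in electronic energy in the gas phase.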